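Start at the reactant end of the path, where no bond has begun to change and the molecule is still whole: a formate ester with a methoxyethyl group on its oxygen, `CO[CH2:1][CH2:3][O:6][CH:9]=[O:4]`. Its backbone is a two-carbon chain with an oxygen on each carbon. C1 bears the methoxy group, and C3 bears the ester oxygen O6. O6 links C3 to the formyl carbon C9, and C9 has its double bond to O4. C1 and C3 are both methylene carbons, and H1 is one of the two hydrogens on C1. The whole change, with its labels, is `CO[CH2:1][CH2:3][O:6][CH:9]=[O:4]>>CO[CH:1]=[CH2:3].[O:6]=[CH:9][OH:4]`. The step drawn here, read from left to right, is an ester pyrolysis (syn elimination of an acid from a carboxylic or carbonic ester).

Now read the two sides against each other, atom by atom. The left side has one molecule and the right side has two: methyl vinyl ether, `[CH2:3]=[CH:1]OC`, and formic acid, `[O:6]=[CH:9][OH:4]`. The H1-O4 bond forms, and the H1-C1 bond breaks, so H1 moves from carbon to the formyl oxygen. The C3-O6 bond breaks, and this is the cut that separates the two products. C1-C3 rises to a double bond. O6-C9 rises to a double bond, and C9-O4 drops to a single bond. So the two oxygens on C9 trade roles: O4 starts as the double-bonded oxygen and ends as the hydroxyl oxygen of the acid, while O6 starts as the ester oxygen between two carbons and ends as the double-bonded oxygen. One bond forms, two break and three others change order, all in the same step.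

Next, what the reacting atoms carry. H1 leaves the carbon that bears the methoxy group. C1 keeps its bond to the methoxy oxygen, and in the product that oxygen sits directly on the alkene carbon C1. C3 bears two hydrogens and no other group beyond O6, and it ends as the methylene end of the alkene. C9 bears only its own hydrogen, which stays on it, and no carbon group. At the saddle point the reacting atoms H1, C1, C3, O6, C9 and O4 form a ring of six atoms.

A bond's progress is the share made of its change in Wiberg bond order from end to end of the path; the energies, electronic, in the gas phase, at B3LYP-D3(BJ)/def2-SVP, count from the minimum at the reactant end of the path. 50.0 kcal/mol is the barrier, +8.1 kcal/mol the reaction energy. The saddle point in numbers: H1-O4 1.33 Å (bond order 0.34), H1-C1 1.31 Å (bond order 0.48) and C3-O6 2.03 Å (bond order 0.35). The 54 steps of its class, computed alike, have a median of 53% for how far the three forming and breaking bonds have come at the saddle point, and eight of ten lie between 50% and 55%; here it is 52% on the mean: this step lies inside that span. Halved at the median of their reaction energies, +9.6 kcal/mol, these steps show a median of 52% at the saddle points of the less uphill half and of 54% in the other half: in this class the two halves do not part clearly; this step is of the less uphill half. Over 87 classes computed alike the classes' saddle points lie at a median of 27% in the most downhill third of the classes, by their median reaction energies (-107.9 kcal/mol to -31.5 kcal/mol), of 39% in the middle third and of 51% in the third at the uphill end (-9.5 kcal/mol to +39.7 kcal/mol); this step's class, at +9.6 kcal/mol, stands in the last third; for related steps textbooks know this direction, the more downhill the earlier the saddle point, as the Hammond postulate.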